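A: Start from the step as drawn, `N#Cc1ccc([CH2:7][C:8](=[O:3])[N-:9][Br:2])cc1>>N#Cc1ccc([CH2:7][N:9]=[C:8]=[O:3])cc1.[Br-:2]`. On the left, N9 carries the negative charge and the bromine Br2, and it is bonded to the carbonyl carbon C8. C8 also holds O3 and the methylene carbon C7, and C7 is attached to a benzene ring with a cyano group para to it.

B: And on the right?

A: There C7 is bonded to N9, N9 is doubly bonded to C8, and C8 is doubly bonded to O3. The bromine stands apart as a free bromide ion. As drawn, from left to right, this step is a Hofmann rearrangement of an N-haloamide anion to an isocyanate and a halide ion.

B: Which bonds must change?

A: C7-N9 forms, C7-C8 breaks and N9-Br2 breaks. C8-N9 rises to a double bond.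

B: What should the climb look like, judged from the structures alone?

A: The forecaster reasoned that a benzylic group would migrate readily. It thought the ring would stabilise the partial positive character on the migrating carbon. It expected the cyano group to drain the ring and raise the barrier somewhat. The forecaster argued that the charge on nitrogen would drive the bromide out, and it assumed that solvation of the departing bromide would stabilise the transition state.

B: And the energy of the whole step?

A: The forecaster expected a step that releases energy. It judged that a weak nitrogen-bromine bond would give way to a strong carbon-nitrogen bond and a cumulated carbon-nitrogen double bond. It reasoned that these gains would outweigh the lost carbon-carbon bond, and it thought the charge would move onto a well-solvated bromide.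

B: Then let us have energies. What do they refer to?

A: For what comes next, unless something else is named, an energy here is an electronic energy at ωB97M-V/def2-TZVP on geometries from B3LYP-D3(BJ)/ma-def2-SVP (with p functions on hydrogen) in a conductor-like polarizable continuum model of water, and a barrier is counted from the reactant at its lowest located minimum; the geometries were optimised in that medium too.

B: How high is the saddle point?

A: The calculation finds a barrier of 20.1 kcal/mol in electronic energy above the reactant at its lowest located minimum at ωB97M-V/def2-TZVP//B3LYP-D3(BJ)/ma-def2-SVP (with p functions on hydrogen) in a conductor-like polarizable continuum model of water. On that height, the blind forecast of 24.0 kcal/mol for the barrier in electronic energy above the reactant at its lowest located minimum at ωB97M-V/def2-TZVP//B3LYP-D3(BJ)/ma-def2-SVP (with p functions on hydrogen) in a conductor-like polarizable continuum model of water came out 3.9 kcal/mol too high.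

B: What do other levels give on the same geometries?

A: The barrier in electronic energy above the reactant at its lowest located minimum in a conductor-like polarizable continuum model of water, always with the saddle point and the minima on both sides as optimised at B3LYP-D3(BJ)/ma-def2-SVP (with p functions on hydrogen), comes to 15.9 kcal/mol at B3LYP-D3(BJ)/ma-def2-SVP (with p functions on hydrogen), 14.3 kcal/mol at B3LYP-D3(BJ)/def2-TZVP, 18.1 kcal/mol at PBE0-D3(BJ)/def2-TZVP, 19.7 kcal/mol at ωB97X-D/def2-TZVP and 20.1 kcal/mol at ωB97M-V/def2-TZVP.

B: Where does the step lead?

A: The path ends on a -37.2 kcal/mol reaction energy in electronic energy between the minima at the two ends of the path at ωB97M-V/def2-TZVP//B3LYP-D3(BJ)/ma-def2-SVP (with p functions on hydrogen) in a conductor-like polarizable continuum model of water. The same minima show a -39.5 kcal/mol reaction energy in electronic energy between the minima at the two ends of the path at B3LYP-D3(BJ)/ma-def2-SVP (with p functions on hydrogen) in a conductor-like polarizable continuum model of water. The step comes to a -34.1 kcal/mol reaction energy in electronic energy between the separate, relaxed molecules of the two sides at ωB97M-V/def2-TZVP//B3LYP-D3(BJ)/ma-def2-SVP (with p functions on hydrogen) in a conductor-like polarizable continuum model of water. The blind forecast of -30.0 kcal/mol for the reaction energy in electronic energy between the separate, relaxed molecules of the two sides at ωB97M-V/def2-TZVP//B3LYP-D3(BJ)/ma-def2-SVP (with p functions on hydrogen) in a conductor-like polarizable continuum model of water came out 4.1 kcal/mol too high.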